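The two partners are `C=CC[N:7]=[N+:4]=[N-:5]` and `[CH:3]#[C:2]B(OC)OC`. In the first, N7 carries an allyl group and is joined through N4 to the terminal N5. In the second, C2 carries a boron atom with two methoxy groups, and C3 carries only a hydrogen atom.

What must happen to reach `C=CC[n:7]1[cH:3][c:2](B(OC)OC)[n:5][n:4]1`? N7-C3 forms and N5-C2 forms, and these new bonds close a ring of five atoms that holds N7, N4, N5, C2 and C3. The allyl group stays on N7 and the boron group stays on C2.

How high would one put the climb from the structures alone? The forecaster reasoned that the empty orbital on boron would draw electron density out of the alkyne and polarise it. It thought that this polarisation should suit the way round in which the azide adds. The forecaster judged the boron group to be a weak helper whose size should take back some of the gain, and it expected the allyl group to stay a spectator. The barrier should therefore lie somewhat below that of an alkyne without such a group.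

What of the energy released? The forecaster reasoned that two pi bonds would be traded for two sigma bonds, and that the stabilised five-membered ring would add to this. It expected the boron group to change this balance hardly at all.

Before any energy is named, the convention: the level is ωB97M-V/def2-TZVP//B3LYP-D3(BJ)/def2-SVP in the gas phase and the energies are given in electronic energy, unless something else is named; a barrier is counted from the complex of the two partners. For the saddle point the calculation finds a 21.1 kcal/mol barrier in electronic energy above the complex of the two partners at ωB97M-V/def2-TZVP//B3LYP-D3(BJ)/def2-SVP in the gas phase. As to that height, the blind forecast of 23.5 kcal/mol for the barrier in electronic energy above the complex of the two partners at ωB97M-V/def2-TZVP//B3LYP-D3(BJ)/def2-SVP in the gas phase came out 2.4 kcal/mol too high.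

What does zero-point energy do to this number? In the computed frequencies, going from electronic energy to electronic energy with zero-point energy at B3LYP-D3(BJ)/def2-SVP in the gas phase moves the barrier, counted from the complex of the two partners, by 0.2 kcal/mol, which counts as about the same.

The enthalpy of activation is the enthalpy of the saddle point minus that of the starting point, with zero-point and thermal terms included on both sides. Here going from electronic energy to enthalpy at B3LYP-D3(BJ)/def2-SVP in the gas phase moves the barrier, counted from the complex of the two partners, by 0.9 kcal/mol, which counts as about the same.

Next comes the free energy, which appears as a 23.5 kcal/mol barrier in free energy (harmonic, 1 atm) above the complex of the two partners at ωB97M-V/def2-TZVP//B3LYP-D3(BJ)/def2-SVP in the gas phase. With the low modes handled differently, going from electronic energy to free energy (low modes after Grimme, 1 atm) at B3LYP-D3(BJ)/def2-SVP in the gas phase raises the barrier, counted from the complex of the two partners, by 1.5 kcal/mol. At the other standard state the result is a 22.6 kcal/mol barrier in free energy (low modes after Grimme, 1 M) above the complex of the two partners at ωB97M-V/def2-TZVP//B3LYP-D3(BJ)/def2-SVP in the gas phase.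

Where does the path end? The product side gives a reaction energy in electronic energy between the minima at the two ends of the path at ωB97M-V/def2-TZVP//B3LYP-D3(BJ)/def2-SVP in the gas phase that comes to -68.2 kcal/mol. The blind forecast of -60.0 kcal/mol for the reaction energy in electronic energy between the minima at the two ends of the path at ωB97M-V/def2-TZVP//B3LYP-D3(BJ)/def2-SVP in the gas phase came out 8.2 kcal/mol too high.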